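We begin with the ring of atoms in which the bonds change, and to find it we write the step on the board: `C[N+:9]([B-:4](F)(F)[CH2:2][C:6](C1CCC1)=[CH2:3])=[CH2:5]>>C[N:9]([B:4](F)F)[CH2:5][CH2:3][C:6](C1CCC1)=[CH2:2]`. On the left, N9 carries a plus charge, a methyl group and a double bond to the methylene end C5. B4 carries a minus charge and two fluorines, and it is joined to N9 and to the methylene C2. C2 is joined to C6, which holds a ring of four carbons and a double bond to the methylene end C3. On the right, C3 and C5 are joined, and C2 is the methylene end of the double bond on C6. So C3-C5 forms and C2-B4 breaks. C6-C2 gains double-bond character, C3-C6 drops to a single bond, and N9-C5 drops to a single bond. Walking round C5, N9, B4, C2, C6, C3 and back to C5, we count six atoms, and at the saddle point these reacting atoms lie in a chair. The step drawn here, read from left to right, is a transfer of the allyl group from boron to the imine carbon within the adduct of an allylborane with an imine, over a ring of six, giving an aminoborane.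

The geometry comes from B3LYP-D3(BJ)/def2-SVP: the saddle point and the minima on both sides are optimised there, and every other level is a single point on those structures. How high is the barrier at the geometry's own level? How far from that number does each other level stand? And what is the reaction energy at each of them? The setting, unless another is named: electronic energy, B3LYP-D3(BJ)/def2-SVP, the gas phase, with a barrier measured from the reactant at its lowest located minimum.

We take the shifts in turn, starting with the three levels that share one basis set. With B3LYP-D3(BJ)/def2-SVP as the reference, B3LYP/6-31G(d)//B3LYP-D3(BJ)/def2-SVP moves the barrier, counted from the reactant at its lowest located minimum, by no more than 0.7 kcal/mol, in electronic energy in the gas phase: the two values count as about the same. Next on the board, with B3LYP-D3(BJ)/def2-SVP as the reference, B3LYP-D3(BJ)/6-31G(d)//B3LYP-D3(BJ)/def2-SVP moves the barrier, counted from the reactant at its lowest located minimum, by no more than 0.6 kcal/mol, in electronic energy in the gas phase: the two values count as about the same. For the third of the three, with B3LYP-D3(BJ)/def2-SVP as the reference, M06-2X/6-31G(d)//B3LYP-D3(BJ)/def2-SVP moves the barrier, counted from the reactant at its lowest located minimum, by no more than 0.7 kcal/mol, in electronic energy in the gas phase: the two values count as about the same. One level remains, with its own basis set. With B3LYP-D3(BJ)/def2-SVP as the reference, ωB97X-D/6-311+G(d,p)//B3LYP-D3(BJ)/def2-SVP gives a barrier, counted from the reactant at its lowest located minimum, that is 2.5 kcal/mol higher, in electronic energy in the gas phase.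

Now we write up the barriers themselves. Level after level on the same structures (the saddle point and the minima on both sides, from B3LYP-D3(BJ)/def2-SVP), the barrier in electronic energy above the reactant at its lowest located minimum in the gas phase reads 4.0 kcal/mol at B3LYP-D3(BJ)/def2-SVP, 4.7 kcal/mol at B3LYP/6-31G(d), 3.4 kcal/mol at B3LYP-D3(BJ)/6-31G(d), 4.7 kcal/mol at M06-2X/6-31G(d) and 6.5 kcal/mol at ωB97X-D/6-311+G(d,p).

The reaction energies go on the board in the same order of levels. The calculation gives a -23.7 kcal/mol reaction energy at B3LYP-D3(BJ)/def2-SVP in the gas phase, in electronic energy, between the reactant and the product, each at its lowest located minimum. Under it we write a -25.0 kcal/mol reaction energy at B3LYP/6-31G(d)//B3LYP-D3(BJ)/def2-SVP in the gas phase, in electronic energy, between the reactant and the product, each at its lowest located minimum. Then comes a -24.4 kcal/mol reaction energy at B3LYP-D3(BJ)/6-31G(d)//B3LYP-D3(BJ)/def2-SVP in the gas phase, in electronic energy, between the reactant and the product, each at its lowest located minimum. Next stands a -26.0 kcal/mol reaction energy at M06-2X/6-31G(d)//B3LYP-D3(BJ)/def2-SVP in the gas phase, in electronic energy, between the reactant and the product, each at its lowest located minimum. The final line on the board holds a -25.0 kcal/mol reaction energy at ωB97X-D/6-311+G(d,p)//B3LYP-D3(BJ)/def2-SVP in the gas phase, in electronic energy, between the reactant and the product, each at its lowest located minimum.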